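`C/[N:5]=[C:3](\C)[O:6][c:8]1ccccc1[N+](=O)[O-]`

Notes to self, one step.

The forecaster pictured the aromatic ring carbon C8 as the migrating centre on seeing this step: `C/[N:5]=[C:3](\C)[O:6][c:8]1ccccc1[N+](=O)[O-]>>C[N:5]([C:3](C)=[O:6])[c:8]1ccccc1[N+](=O)[O-]`.

The step drawn here, read from left to right, is a Chapman rearrangement.

Reading the drawing slowly. On the left, C8 belongs to a benzene ring and is joined to O6. O6 is joined to C3, and C3 carries a methyl group and a double bond to N5. N5 carries a methyl group of its own. The nitro group stands on the ring carbon next to C8. On the right, C8 is joined to N5, and C3 carries a double bond to O6. C8-N5 forms and C8-O6 breaks in the same step, while C3-N5 drops to a single bond and O6-C3 rises to a double bond.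

Now the reasoning from the structures alone. The forecaster reasoned that N5 would attack C8 while O6 was still attached, through a cyclic transition state built from N5, C3, O6 and C8. It reasoned that the ring electrons would have to take up the incoming nitrogen lone pair. The forecaster judged the nitro group to be the decisive substituent. It reasoned that this group would draw electron density out of the ring and that this should bring the barrier down compared with a bare phenyl ring. Even so, the forecaster expected the cyclic geometry to stay costly. The ring would also have to give up part of its conjugation, and the forecaster reasoned from these two costs to its estimate of the barrier.

For the geometry of the saddle point, the forecaster expected C8-N5 to be fairly long. It expected C8-O6 to be stretched but shorter than the forming bond, since the nitro-stabilized ring carbon should keep its hold on O6 while N5 approaches. With both bonds partly made and partly broken, the transition state should sit central on the path.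

Now the calculation, energies to begin with. What follows is electronic energy at ωB97M-V/def2-TZVP on geometries from B3LYP-D3(BJ)/def2-SVP in the gas phase wherever nothing else is named, with each barrier counted from the reactant at its lowest located minimum.

Start with the two end points: the calculation has a reaction energy in electronic energy between the separate, relaxed molecules of the two sides at ωB97M-V/def2-TZVP//B3LYP-D3(BJ)/def2-SVP in the gas phase that comes to -17.1 kcal/mol.

Next the climb itself, across several functionals. With the saddle point and the minima on both sides kept as optimised at B3LYP-D3(BJ)/def2-SVP, the barrier in electronic energy above the reactant at its lowest located minimum in the gas phase comes to 31.2 kcal/mol at B3LYP-D3(BJ)/def2-SVP, 31.7 kcal/mol at B3LYP/6-31G(d), 33.8 kcal/mol at M06-2X/6-31G(d), 29.0 kcal/mol at PBE0-D3(BJ)/def2-TZVP and 32.1 kcal/mol at ωB97M-V/def2-TZVP. The blind forecast of 32.0 kcal/mol for the barrier in electronic energy above the reactant at its lowest located minimum at ωB97M-V/def2-TZVP//B3LYP-D3(BJ)/def2-SVP in the gas phase was 0.1 kcal/mol too low, which counts as a hit.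

Two continuum media give a further view of the same climb. Going from the gas phase to the SMD (solvation model based on density) continuum model of toluene at B3LYP-D3(BJ)/def2-SVP, in electronic energy, lowers the barrier, counted from the reactant at its lowest located minimum, by 1.7 kcal/mol. For the second medium, going from the gas phase to the SMD (solvation model based on density) continuum model of acetonitrile at B3LYP-D3(BJ)/def2-SVP, in electronic energy, lowers the barrier, counted from the reactant at its lowest located minimum, by 3.3 kcal/mol.

On to the bonds, beginning with the one that breaks. The reactant has C8-O6 at 1.36 Å at the reactant end of the path. The optimised saddle point has C8-O6 at 1.56 Å at the transition state. The forecast of 1.88 Å for C8-O6 was 0.32 Å too long.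

The new bond finishes with C8-N5 at 1.42 Å at the product end of the path. Back at the transition state, the computed structure has C8-N5 at 1.76 Å at the transition state. The forecast of 2.02 Å for C8-N5 was 0.26 Å too long.

What does the path look like between the two ends? The path runs in one stage.

A last set of quantities describes the saddle point by its electrons. The bond orders are of Wiberg's kind, in the IAO basis and the charges are IAO charges, at B3LYP-D3(BJ)/def2-SVP.

Nitrogen first: the charges run from a charge of -0.33 e on N5 at the reactant end of the path to a charge of -0.19 e on N5 at the transition state. For the migrating carbon they run from a charge of 0.22 e on C8 at the reactant end of the path to a charge of 0.27 e on C8 at the transition state. The oxygen goes from a charge of -0.31 e on O6 at the reactant end of the path to a charge of -0.34 e on O6 at the transition state.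

The bonds at the migrating carbon come out with a C8-N5 bond order of 0.57 beside a C8-O6 bond order of 0.73. Around C3, the calculation has an O6-C3 bond order of 1.20 and a C3-N5 bond order of 1.57.

How far have the two main bonds come? C8-N5 has covered 56% of the way to its product bond order, and C8-O6 has covered 29% of the way to its product bond order. C8-N5 is further along than C8-O6 at the transition state. The two forming and breaking bonds have made 42% of their change in bond order on average at the transition state, with a synchronicity of 0.68 at the transition state.

The blind forecast that the transition state would be central holds: this is a central transition state.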